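Question: how high is the barrier for the ring-forming addition of `C=CC#N` to `C=C/C=C/OC(C)=O`, and how does the number differ from one level of theory to another on the same set of optimised structures?

Answer. Start from the structures as drawn. In `CC(=O)O/[CH:7]=[CH:2]/[CH:9]=[CH2:5]` a chain of four carbon atoms runs C7, C2, C9, C5. C7 carries the acetoxy group through its oxygen atom, and C5 is an unsubstituted methylene end. In `N#C[CH:1]=[CH2:6]` the cyano group sits on C1, and C6 is the methylene end. The product `CC(=O)O[C@H:7]1[CH:2]=[CH:9][CH2:5][C@H:1](C#N)[CH2:6]1` holds a ring of six carbon atoms, so two bonds form: C5-C1 is a new bond, and C7-C6 is a new bond. The substituted end of one molecule thus joins the unsubstituted end of the other, at both junctions. Within the chain, C5-C9 drops to a single bond, C2-C7 drops to a single bond, and C9-C2 rises to a double bond. In the nitrile partner, C1-C6 drops to a single bond. At the saddle point the reacting atoms form a ring of six atoms, and the approach is exo.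

All stationary points, the saddle point and the minima on both sides, were optimised at B3LYP-D3(BJ)/def2-SVP; every other level enters as single points on those geometries. As for the convention, barriers are counted from the separated molecules; unless something else is named they are given in electronic energy, in the gas phase, at B3LYP-D3(BJ)/def2-SVP.

How high is the climb at the level of the geometries? The calculation finds a 12.4 kcal/mol barrier in electronic energy above the separated molecules at B3LYP-D3(BJ)/def2-SVP in the gas phase. What does the ring closure give back? The answer is a reaction energy of -45.2 kcal/mol in electronic energy between the separate, relaxed molecules of the two sides at B3LYP-D3(BJ)/def2-SVP in the gas phase.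

What comes of keeping the name and changing the basis set? On the same geometries the result is a 15.9 kcal/mol barrier in electronic energy above the separated molecules at B3LYP-D3(BJ)/def2-TZVP//B3LYP-D3(BJ)/def2-SVP in the gas phase. In terms of the shift, set against B3LYP-D3(BJ)/def2-SVP, B3LYP-D3(BJ)/def2-TZVP//B3LYP-D3(BJ)/def2-SVP raises the barrier, counted from the separated molecules, by 3.5 kcal/mol, both in electronic energy in the gas phase.

Next in line stands a 17.5 kcal/mol barrier in electronic energy above the separated molecules at M06-2X/def2-TZVP//B3LYP-D3(BJ)/def2-SVP in the gas phase. Here set against B3LYP-D3(BJ)/def2-SVP, M06-2X/def2-TZVP//B3LYP-D3(BJ)/def2-SVP raises the barrier, counted from the separated molecules, by 5.1 kcal/mol, both in electronic energy in the gas phase.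

Two levels remain. One of them returns a 19.4 kcal/mol barrier in electronic energy above the separated molecules at ωB97X-D/def2-TZVP//B3LYP-D3(BJ)/def2-SVP in the gas phase, and set against B3LYP-D3(BJ)/def2-SVP, ωB97X-D/def2-TZVP//B3LYP-D3(BJ)/def2-SVP raises the barrier, counted from the separated molecules, by 7.0 kcal/mol, both in electronic energy in the gas phase. The other comes out with an 18.5 kcal/mol barrier in electronic energy above the separated molecules at ωB97M-V/def2-TZVP//B3LYP-D3(BJ)/def2-SVP in the gas phase. For this level, set against B3LYP-D3(BJ)/def2-SVP, ωB97M-V/def2-TZVP//B3LYP-D3(BJ)/def2-SVP raises the barrier, counted from the separated molecules, by 6.1 kcal/mol, both in electronic energy in the gas phase.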